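Student: Which bonds have to be made and broken in `C=[N:5][CH2:9][NH:8][CH:6]=C>>[NH:8]=[CH2:9].C=[N:5][CH:6]=C`, and what does the barrier of this step come to?

Tutor: C6-N5 has to be made, while N8-C6 and C9-N5 have to be broken. Sorted by what happens to the bonds, this step stands with steps that start from one molecule, from a public data set, recomputed at one level, in which likewise a carbon-nitrogen bond forms, two carbon-nitrogen bonds break and a carbon-nitrogen single bond becomes a double bond. The sorting looks at the changing bonds and at which of them share an atom, at nothing beyond in the molecule; the members hold up to 10 non-hydrogen atoms.

Now read along the reactant, an open chain of six heavy atoms with no formal charge. A terminal methylene carbon is double-bonded to N5, which makes N5 an imine nitrogen and leaves it with no hydrogen. N5 has a single bond to C9, a methylene carbon with two hydrogens. C9 is joined to N8, which bears one hydrogen. N8 in turn is joined to C6, which bears one hydrogen and has a double bond to the other terminal methylene carbon; C6 is the inner carbon of a vinyl group on N8.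

The stretch that reacts is N5, C9, N8, C6, and the new bond C6-N5 joins its two ends. At the saddle point these reacting atoms form a ring of four atoms. C9-N8 rises to a double bond. The chain comes apart into two molecules. One is methanimine, whose new feature is that double bond. In the other, a chain of four heavy atoms, N5 now bears C6 where it bore C9, and so stands between its methylene carbon and the vinyl group.

In this class one molecule passes through the saddle point; level, geometries and harmonic frequencies: B3LYP-D3(BJ)/def2-SVP; an ideal gas, 298.15 K, 1 atm; barriers count from the minimum at the reactant end of the path. A free energy of activation holds more than the electronic barrier: the changes in zero-point energy and thermal enthalpy, and the entropy change times minus the temperature. In electronic energy the barrier is 70.9 kcal/mol, in free energy 70.5 kcal/mol: this step's correction comes to -0.4 kcal/mol. Over 156 counted steps of the class: a median correction of -1.9 kcal/mol, -3.6 kcal/mol to -0.6 kcal/mol for four in five; this step's correction lies over that range. For a further step of the class: its electronic barrier less 1.9 kcal/mol, margin 1.7 kcal/mol: enough in at least four of five counted steps. The rule's answer for this step is 69.0 kcal/mol, the calculated barrier 70.5 kcal/mol; they part by 1.5 kcal/mol: inside the margin; the margin is the greater distance from the median to an end of the range, so a step past the end nearer the median may still fall inside it.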